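The first thought on seeing the structures starts from the drawing itself: `C[C:3](=[O:8])[N:5](CC#N)[Si:7](C)(C)C>>C/[C:3]([O:8][Si:7](C)(C)C)=[N:5]\CC#N`. The step drawn here, read from left to right, is a 1,3-shift of a silyl group from nitrogen to oxygen. In the starting structure N5 is bonded to C3, to Si7 and to a cyanomethyl group, and O8 is bonded to C3 alone. Three methyl groups sit on Si7. As drawn, Si7-O8 forms and Si7-N5 breaks, while N5-C3 rises to a double bond and C3-O8 drops to a single bond.

The forecaster reasoned that the silicon would never leave the molecule. It pictured the silicon bridging N5 and O8 at the transition state. The forecaster judged that silicon would tolerate such a five-coordinate arrangement with ease. What would the groups around these atoms do to the barrier? The forecaster argued that the cyano group would make N5 a better leaving group from silicon. It reasoned that the same group would stabilise the negative charge building up on N5 as the bond to silicon stretched. The methyl groups on Si7 should leave the bridging silicon unencumbered. From these points the forecaster inferred a figure for the barrier.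

What of the geometry at the top of the climb? The forecaster expected the silicon to be partly attached to both nitrogen and oxygen. It expected the bond to nitrogen to be stretched beyond its normal length, and it expected the bond to oxygen to be still longer than a normal single bond. The forecaster assumed that bond making and bond breaking would be nearly synchronous, and that the two ends of the step would be of comparable stability. The forecaster concluded that the transition state should sit centrally on the path.

A sceptic starts with what lies between the two structures: how many stages does the path have? The path has a single stage. The saddle point has a single imaginary frequency of 173i cm-1. What moves in that mode? Si7-O8 makes up 53% of the stretching of the two forming and breaking bonds in the imaginary mode, and Si7-N5 makes up 47% of the stretching of the two forming and breaking bonds in the imaginary mode.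

Next comes the height of the climb, and an energy means little until its terms are named: here the level is B3LYP-D3(BJ)/def2-TZVP//B3LYP-D3(BJ)/def2-SVP in the gas phase, energies are told in free energy (low modes after Grimme, 1 atm) and a barrier is measured from the minimum at the reactant end of the path, save where something else is named. How high is it, then? The calculation gives a 17.1 kcal/mol barrier in free energy (low modes after Grimme, 1 atm) above the minimum at the reactant end of the path at B3LYP-D3(BJ)/def2-TZVP//B3LYP-D3(BJ)/def2-SVP in the gas phase. The blind forecast of 22.0 kcal/mol for the barrier in free energy (low modes after Grimme, 1 atm) above the minimum at the reactant end of the path at B3LYP-D3(BJ)/def2-TZVP//B3LYP-D3(BJ)/def2-SVP in the gas phase lies 4.9 kcal/mol over the calculated value. And what separates the two ends of the path? Between them lies a 0.2 kcal/mol reaction energy in free energy (low modes after Grimme, 1 atm) between the minima at the two ends of the path at B3LYP-D3(BJ)/def2-TZVP//B3LYP-D3(BJ)/def2-SVP in the gas phase.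

Now the lengths, each of which needs a reference point. For the bond that breaks, the reference lies in the starting structure, with Si7-N5 measuring 1.82 Å at the reactant end of the path. The optimised saddle point has Si7-N5 measuring 2.08 Å at the transition state. The forecast of 2.10 Å for Si7-N5 is 0.02 Å longer than the calculated value and counts as a hit. For the bond that forms, the reference lies in the product, which shows Si7-O8 measuring 1.73 Å at the product end of the path. The saddle point in turn has Si7-O8 measuring 1.99 Å at the transition state. The forecast of 1.98 Å for Si7-O8 is 0.01 Å shorter than the calculated value and counts as a hit.

Lengths alone leave a question open, and it needs a definition. By bond order is meant the Wiberg bond order in the IAO basis, by charge the IAO charge, at B3LYP-D3(BJ)/def2-SVP. How much of each bond to silicon exists at the saddle point? The computed structure carries an Si7-O8 bond order of 0.41 at the transition state and an Si7-N5 bond order of 0.42. And the two bonds at C3? Here the same structure has an N5-C3 bond order of 1.49 and a C3-O8 bond order of 1.35.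

How far has each bond to silicon come from its starting value? Si7-O8 has made 58% of its change in bond order, and Si7-N5 has made 44% of its change in bond order. What of the two bonds as a pair? On average the two forming and breaking bonds stand at 51% of their change in bond order. One question remains: where on the path does the saddle point stand? The blind forecast that the transition state would be central holds: this is a central transition state.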